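I start from the reaction as drawn: `[H]/[N:3]=[CH:5]\C.C=C[CH:7]([CH:6]=C)[NH2:1]>>C=[CH:6][CH:5](C)[NH2:3].[H]/[N:1]=[CH:7]/C=C`. The forecaster pictured a cyclic transfer on first sight, with a vinyl group and an amine hydrogen passing across at once. Partner A is `C=C[CH:7]([NH2:1])[CH:6]=C`, which bears N1, C6, C7 and H1, and partner B is `[H]/[N:3]=[CH:5]\C`, which bears N3 and C5. I check the atoms one by one. C7 carries N1 and two vinyl groups. C6 is the inner carbon of one of those vinyl groups. H1 sits on N1. In partner B, N3 is double-bonded to C5, and C5 carries a methyl group. The bookkeeping is plain. C5-C6 forms and C7-C6 breaks. N3-H1 forms and H1-N1 breaks. C7-N1 rises to a double bond. C5-N3 drops to a single bond. That makes two bonds that form and two that break. C6 trades C7 for C5 as its neighbour, and H1 trades N1 for N3. The reacting atoms N1, H1, N3, C5, C6 and C7 form a ring of six atoms at the transition state.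

I follow the forecaster now. The forecaster argued that the new double bond at C7 would be conjugated with the remaining vinyl group. That should help the fragmentation. The forecaster judged that the main cost would lie in cleaving a carbon-carbon bond while hydrogen passed between the nitrogens, though it mistook that bond, which is allylic to the remaining vinyl group, for an unactivated one. It reasoned that such a carbon group transfer would be intrinsically costly. The forecaster expected C7-C6 to be stretched at the saddle point. It expected H1-N1 to be elongated there. The forecaster reasoned that bond breaking and bond forming would be nearly symmetrical. It assumed a roughly thermoneutral reaction. It concluded that the transition state should sit near the middle of the path.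

Now I turn to the calculation, one bond at a time. I begin with the bond between the two carbons that part. The calculation has C7-C6 at 1.52 Å at the reactant end of the path and C7-C6 at 2.05 Å at the transition state. The forecast of 2.15 Å for C7-C6 was 0.10 Å too long, which counts as a hit.

Next I take the hydrogen on its way off nitrogen. The optimised structure has H1-N1 at 1.03 Å at the reactant end of the path and H1-N1 at 1.17 Å at the transition state. The forecast of 1.25 Å for H1-N1 was 0.08 Å too long, which counts as a hit.

Two bonds remain to be measured, the ones that form. For C5-C6 I note C5-C6 at 1.91 Å and C5-C6 at 1.52 Å at the product end of the path. For N3-H1 I note N3-H1 at 1.40 Å at the transition state and N3-H1 at 1.03 Å at the product end of the path.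

Lengths are one ruler. I want a second one. By bond order is meant the Wiberg bond order in the IAO basis, by charge the IAO charge, at B3LYP-D3(BJ)/def2-SVP. The bond order of C5-C6 at the transition state, 0.55, is larger than that of N3-H1, 0.35. The bond order of C7-C6 at the transition state, 0.45, is smaller than that of H1-N1, 0.56. The two bonds between carbon and nitrogen come next. I note a C7-N1 bond order of 1.36 at the transition state and a C5-N3 bond order of 1.40.

How far has each bond come? C5-C6 stands at 55% of its change in bond order, and N3-H1 stands at 37% of its change in bond order. C7-C6 stands at 54% of its change in bond order, and H1-N1 stands at 38% of its change in bond order. At the transition state, N3-H1 is less advanced than C5-C6. At the transition state, H1-N1 and N3-H1 are about equally far along. Now the path as a whole. Along the path the bonds change in one stage. The four forming and breaking bonds have made 46% of their change in bond order on average at the transition state. The blind forecast that the transition state would be central holds: the transition state is central.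

Does charge pass between the two molecules? Partner A has given up 0.11 e of charge at the transition state, and partner B has taken up 0.11 e of charge at the transition state. I look at the two nitrogens one at a time. On N1 I note a charge of -0.56 e on N1 at the reactant end of the path and a charge of -0.47 e on N1 at the transition state. On N3 I note a charge of -0.41 e on N3 at the reactant end of the path and a charge of -0.50 e on N3 at the transition state. The frontier orbitals are the next thing to check. The gap from the HOMO of partner A to the LUMO of partner B at B3LYP-D3(BJ)/def2-SVP, 6.6 eV, is smaller than the gap from the HOMO of partner B to the LUMO of partner A at B3LYP-D3(BJ)/def2-SVP, 7.1 eV.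

Now I come to energies. What follows is electronic energy at ωB97M-V/def2-TZVP on geometries from B3LYP-D3(BJ)/def2-SVP in the gas phase wherever nothing else is named, with each barrier counted from the complex of the two partners. I begin with the price of bending each molecule into its shape at the saddle point. The electronic distortion energy of partner B at B3LYP-D3(BJ)/def2-SVP in the gas phase, 17.9 kcal/mol, is smaller than that of partner A, 62.8 kcal/mol. Opposite that price stands an electronic interaction energy of -30.7 kcal/mol between the two distorted partners at the transition state at B3LYP-D3(BJ)/def2-SVP in the gas phase. I also want the balance between the two ends. The calculation puts it at a -0.5 kcal/mol reaction energy in electronic energy between the minima at the two ends of the path at ωB97M-V/def2-TZVP//B3LYP-D3(BJ)/def2-SVP in the gas phase.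

One question is left, the height of the climb. In the calculation, keeping the structures of the saddle point and of the minima on both sides as B3LYP-D3(BJ)/def2-SVP gave them, the barrier in electronic energy above the complex of the two partners in the gas phase is 58.6 kcal/mol at B3LYP-D3(BJ)/def2-SVP, 66.1 kcal/mol at M06-2X/def2-TZVP and 68.8 kcal/mol at ωB97M-V/def2-TZVP. The blind forecast of 34.0 kcal/mol for the barrier in electronic energy above the complex of the two partners at ωB97M-V/def2-TZVP//B3LYP-D3(BJ)/def2-SVP in the gas phase was 34.8 kcal/mol too low.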